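`[H]/N=[C:3](/C)[NH:4]/[C:9](N)=[N:6]/C`

The ring of reacting atoms at the saddle point is made of four atoms, C3, N4, C9 and N6, and the step as drawn is `[H]/N=[C:3](/C)[NH:4]/[C:9](N)=[N:6]/C>>[H]/N=[C:3](/C)[N:6](C)/[C:9](N)=[N:4]/[H]`. The steps classed with this one are steps that start from one molecule, taken from a public data set and computed anew; they share one pattern of bonds with it: a carbon-nitrogen bond forms, a carbon-nitrogen bond breaks, a carbon-nitrogen single bond becomes a double bond and a carbon-nitrogen double bond becomes a single bond. The class takes in which changing bonds share an atom and leaves out all else in a structure; in size the members go up to 9 non-hydrogen atoms.

Keep the labels straight here, since two nitrogens are in play and they are easy to mix up. The reactant is one open chain, neutral, with no formal charges drawn, and N4 stands in its middle. N4 carries a hydrogen and has single bonds to C3 and to C9. C3 bears a methyl group and is double-bonded to a terminal imine nitrogen with its own hydrogen. C9 bears an amino group and is double-bonded to N6, and N6 carries a methyl group. Note for later: N4 is the nitrogen with the hydrogen, N6 the nitrogen with the methyl group. Both are attached to C9 in the reactant, and of the two only N4 is attached to C3.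

In the step, C3-N6 forms and N4-C3 breaks. N4-C9 rises to a double bond and C9-N6 drops to a single bond. New in the product: N6 is now the bridging nitrogen, bonded to C3 and C9 and bearing its methyl group, and N4 is a terminal imine nitrogen bearing its hydrogen, bonded to C9 alone.

B3LYP-D3(BJ)/def2-SVP for energies, geometries and harmonic frequencies alike, an ideal gas at 298.15 K and 1 atm; in this class one molecule passes through the saddle point, and barriers count from the minimum at the reactant end of the path. To the electronic barrier are added the changes in zero-point energy and thermal enthalpy and the entropy term, which is minus the temperature times the change in entropy. For this step the calculation gives 44.5 kcal/mol in electronic energy and 42.2 kcal/mol in free energy: its correction is -2.3 kcal/mol. 76 steps counted for the class: a median correction of -1.8 kcal/mol, four in five between -3.2 kcal/mol and -0.7 kcal/mol; this step's correction lies inside that range. The rule to carry over: electronic barrier less 1.8 kcal/mol gives the barrier in free energy, within 1.4 kcal/mol for at least four in five counted steps. Checked on this step itself: 42.7 kcal/mol from the rule, 42.2 kcal/mol from the calculation, a distance of 0.5 kcal/mol, inside the margin.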